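Student: Two channels are filed for one and the same methoxy shift, so how high does each barrier come out, and what differs at the two saddle points?

Look at the drawing before any number. The reactant is `C=[C:5]([O:3]C)/[C:7](N)=[CH:6]\C`. C5 carries the methoxy oxygen O3 and a terminal methylene group. Its neighbour C7 carries the amino group. C6, next to C7, carries a methyl group and one hydrogen. In the product of channel 2, `C=[C:5]=[C:7](N)[CH:6](C)[O:3]C`, the oxygen sits on C6. Between the two drawings C6-O3 forms and C5-O3 breaks. C7-C6 drops to a single bond, and C5-C7 rises to a double bond, so C5 becomes the middle carbon of an allene. The four reacting atoms O3, C5, C7 and C6 form a ring of four atoms at the transition state. Channel 1 has the same list of changing bonds. Its product is written `C=[C:5]=[C:7](N)[C@H:6](C)[O:3]C`, with a configuration given at C6, while channel 2 leaves that centre unspecified. The two channels are nonetheless one and the same reaction, which gives both enantiomers, and any gap between their numbers comes only from the shapes of the structures computed, not from the hand or stereo mark drawn.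

What would one say from the structures alone? The forecaster reasoned that the two drawings differ only in how the new stereocentre is described. It reasoned that the oxygen could reach either side of the receiving carbon, and that the two transition states would be mirror images with equal energies. Any remaining difference was expected to come only from how the methyl groups or the amino hydrogens happened to be arranged. The forecaster expected that neither channel would win.

Now the two saddle points, taken side by side. The geometry of channel 2 has 1.96 Å for C6-O3 and 1.89 Å for C5-O3 at the transition state of channel 2. For channel 1 the calculation gives 1.89 Å for C6-O3 and 1.80 Å for C5-O3 at the transition state of channel 1. On the forming bond: C6-O3 at the transition state of channel 1, 1.89 Å, is shorter than that bond at the transition state of channel 2, 1.96 Å. On the breaking bond: C5-O3 at the transition state of channel 1, 1.80 Å, is shorter than that bond at the transition state of channel 2, 1.89 Å. On the position of each saddle point between its two sides: the transition state is central in both channels.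

Charges come next, and a word on what they mean: bond orders are Wiberg bond orders in the IAO basis and charges are IAO charges, at B3LYP-D3(BJ)/def2-SVP on the data set's geometries. On the two carbons that exchange the oxygen: the two channels are about the same in the charge on C6 and the charge on C5, all at the transition state. On the migrating oxygen itself: the charge on O3 at the transition state of channel 2, -0.43 e, is more negative than that at the transition state of channel 1, -0.38 e.

For the energies a convention is needed: the level is B3LYP-D3/TZVP in the gas phase and the energies are given in electronic energy, unless something else is named; a barrier is counted from the reactant as the data set optimised it on its own. The energies are the RGD1 data set's own, at B3LYP-D3/TZVP; the set assigned each saddle point to its reaction with a trained classifier and reports no path followed from any of them at a DFT level; bond orders and charges are ours, at B3LYP-D3(BJ)/def2-SVP on the data set's geometries. On the two product sides: the reaction energy in electronic energy at B3LYP-D3/TZVP in the gas phase (between the molecules of the two sides, each as the data set optimised it on its own) on channel 1, 13.7 kcal/mol, and that on channel 2, 13.7 kcal/mol, are about the same. On the two barriers: the blind forecast that the two barriers would come out about the same does not hold for the structures computed: the barrier in electronic energy at B3LYP-D3/TZVP in the gas phase (above the reactant as the data set optimised it on its own) on channel 2, 77.2 kcal/mol, is lower than that on channel 1, 80.6 kcal/mol. Mirror images do have equal energies, but these two saddle points differ in shape and are not mirror images. The calculation gives the difference directly: the barrier in electronic energy at B3LYP-D3/TZVP in the gas phase (above the reactant as the data set optimised it on its own) of channel 2 lies 3.4 kcal/mol below that of channel 1. On the size of that gap: the blind forecast of 0.2 kcal/mol for the gap between the two barriers in electronic energy at B3LYP-D3/TZVP in the gas phase (above the reactant as the data set optimised it on its own) came out 3.2 kcal/mol too small. As for the ranking, channel 2 has a lower barrier than channel 1, of the channels that the data set holds from this reactant, but this ranks computed saddle points of the same reaction and is not a choice between products.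

Which C6-O3 distance at the transition state goes with the lower barrier?

In this pair the lower barrier in electronic energy at B3LYP-D3/TZVP in the gas phase goes with the longer C6-O3 distance at the transition state.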